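`O=[C:3]=[C:9](F)F.CC(C)(Cl)[C:4]#[CH:1]`

What does exchanging a chlorine for an ethyl group, one carbon away from the alkyne, do to the addition of a ketene across that alkyne?

Both reactions use the same ketene, `O=[C:3]=[C:9](F)F`, in which C3 carries the oxygen and C9 carries two fluorines. Both alkynes have a terminal carbon C1 bearing hydrogen and an inner carbon C4 bonded to a quaternary carbon with two methyl groups. The chloro member shows the bond changes as drawn: `O=[C:3]=[C:9](F)F.CC(C)(Cl)[C:4]#[CH:1]>>CC(C)(Cl)[C:4]1=[CH:1][C:9](F)(F)[C:3]1=O`. In each reaction two bonds form, C9-C1 and C3-C4, while C9-C3 drops to a single bond and C1-C4 drops from a triple to a double bond. Each product holds a four-membered ring.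

The one change is the remaining substituent on the quaternary carbon. The chloro member has chlorine there, `[CH:1]#[C:4]C(C)(C)Cl`, and the ethyl member has an ethyl group, `[CH:1]#[C:4]C(C)(C)CC`. That carbon neither gains nor loses a bond. It stands next to C4, an atom that gains a bond to C3, and two atoms from C1, an atom that gains a bond to C9.

Two questions are open. How high is the barrier in each member, and what does each transition state look like at the bond nearest the change?

The setting, unless another is named: electronic energy, ωB97M-V/def2-TZVP//B3LYP-D3(BJ)/def2-SVP, the gas phase, with a barrier measured from the separated molecules. In the calculation, from the chloro member to the ethyl member the barrier in electronic energy above the separated molecules at ωB97M-V/def2-TZVP//B3LYP-D3(BJ)/def2-SVP in the gas phase goes down by 1.6 kcal/mol, from 7.4 kcal/mol to 5.8 kcal/mol.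

Now the transition states. The bond orders are of Wiberg's kind, in the IAO basis, at B3LYP-D3(BJ)/def2-SVP. The bond to look at now is C3-C4, on the atom beside the change, and then its partner C9-C1, at the far end of the alkyne. How long is each in the two optimised structures? In the chloro member, C9-C1 at the transition state of the chloro member, 2.70 Å, is longer than C3-C4, 1.96 Å. For the ethyl member, C3-C4 at the transition state of the ethyl member, 1.94 Å, is shorter than C9-C1, 2.71 Å.

Which bond has come further in each? Taking the chloro member, at the transition state of the chloro member, C3-C4 is further along than C9-C1. Turning to the ethyl member, at the transition state of the ethyl member, C9-C1 is less advanced than C3-C4.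

Set side by side, the two members are about the same in the C9-C1 distance, the C3-C4 distance, the mean share of their change in bond order that the two forming bonds have made and the synchronicity, all at the transition state. As for the place on the path, the transition state is early in both members.

Where does each reaction end? Computed for the finished rings, the reaction energy in electronic energy between the separate, relaxed molecules of the two sides at ωB97M-V/def2-TZVP//B3LYP-D3(BJ)/def2-SVP in the gas phase for the ethyl member, -74.7 kcal/mol, is higher than that for the chloro member, -76.1 kcal/mol.

The calculation adds one comparison of the two barriers: the barrier in electronic energy above the separated molecules at B3LYP-D3(BJ)/def2-SVP in the gas phase for the chloro member, 3.0 kcal/mol, is higher than that for the ethyl member, 1.3 kcal/mol.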